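A: What happens in this step, `N(CC(O)=O)n1cnnc1NC(c1ccc(cc1)-[c:4]1[n:5][n:6][c:9]([n:3][n:8]1)C)=O.[CH2:7]=[CH:10]OC>>O(C)[C@@H:10]1[CH2:7][C@:4]2(c3ccc(cc3)C(=O)Nc3nncn3NCC(=O)O)[N:5]=[N:6][C@:9]1([N:3]=[N:8]2)C`, and which atoms does it join?

B: At the transition state, which of the two new carbon-carbon bonds is the shorter, C4-C7 or C9-C10? Let us work toward that from the drawing. The drawing shows a cycloaddition of an alkene to a tetrazine, as far as the bicycle that still holds nitrogen. The substrate holds a six-membered ring of four nitrogens and two carbons. In that ring C9 bears a methyl group, and C4 bears a benzene ring that carries an amide group. In the methyl vinyl ether, C10 bears the methoxy group and C7 is the methylene end. Two bonds form, C4-C7 and C9-C10. The methylene end therefore joins the carbon with the benzene ring, and the carbon with the methoxy group joins the carbon with the methyl group. No bond breaks in the drawing. C7-C10 turns into a single bond. N8-C4, C4-N5, C9-N3 and C9-N6 each drop to a single bond as well, while N3-N8 and N5-N6 each rise to a double bond.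

That leaves several open questions. How long are the new bonds at the saddle point? What do the bonds of the ring and of the alkene look like there? Which partner gives electrons? How high is the barrier, and where does the step finish? OrbMol v2 (a neural network potential) produced the coordinates and energies. The potential was built to copy ωB97M-V with def2-TZVPD. Geometries and energies both carry a correction from a small network trained on similar steps at the potential's target DFT level.

For the bonds and the partners, GFN2-xTB gave charges and Wiberg bond orders. Now the saddle point itself: C4-C7 at the saddle point, 2.00 Å, is shorter than C9-C10, 2.20 Å. For comparison, the new bonds show C4-C7 at 1.55 Å at the path's end and a C9-C10 distance of 1.56 Å at the product end of the path.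

Turning to the saddle point again, the new bonds have a bond order of 0.41 for C4-C7 at the saddle and a bond order of 0.26 for C9-C10. The alkene bond of the methyl vinyl ether shows a bond order of 1.43 for C7-C10. In the ring, the two nitrogen pairs show a bond order of 1.56 for N3-N8 and a bond order of 1.54 for N5-N6. The carbons that take up the new bonds have, toward their nitrogens on the C9 side, a bond order of 1.24 for C9-N3 and a bond order of 1.24 for C9-N6, and on the C4 side, a bond order of 1.17 for N8-C4 and a bond order of 1.19 for C4-N5.

Which partner gives electrons? In the calculation, the methyl vinyl ether has given up electron density at the saddle point, and the substrate has taken up electron density at the transition state.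

Now the energies. For what comes next, gas-phase electronic energy is meant, counted from the complex of both partners. How high is the step? The computed climb is a barrier that comes to 22.1 kcal/mol. And where does it finish? The step comes with an energy of reaction of -10.3 kcal/mol between the path's two minima. Just one starting arrangement and conformer of the partners was followed.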